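Notes on one ring opening, two aryl groups. Both reactants, `C[C@@:4]1(c2c(F)c(F)c(F)c(F)c2F)[CH:5]=[CH:3][O:8]1` and `C[C@@:4]1(c2ccc([N+](=O)[O-])cc2)[CH:5]=[CH:3][O:8]1`, are four-membered rings holding one oxygen and one carbon-carbon double bond. C4 carries a methyl group and the aryl group, and it is bonded to O8 and C5. C5 and C3 each carry one hydrogen. Only the aryl group differs: pentafluorophenyl in one member, 4-nitrophenyl in the other. The pentafluorophenyl ring has fluorine on both ortho positions, while the 4-nitrophenyl ring has hydrogen there and its nitro group para. The change therefore sits directly on C4, an atom that loses a bond. O8-C4 breaks, O8-C3 rises to a double bond, C5-C4 rises to a double bond, and C3-C5 drops to a single bond. The ring opens to an unsaturated aldehyde, `C/C(=C/C=O)c1c(F)c(F)c(F)c(F)c1F` for pentafluorophenyl and `C/C(=C/C=O)c1ccc([N+](=O)[O-])cc1` for 4-nitrophenyl.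

The forecaster reasoned that C4 would develop a p orbital in the transition state and would be left somewhat electron-poor. An aryl ring whose π system is aligned with that orbital should stabilize it by delocalization. The forecaster expected the 4-nitrophenyl ring to lie flat, with no ortho substituents in its way. It expected the ortho fluorines of the pentafluorophenyl ring to force a twist away from the p orbital. Five fluorines should also pull electron density away more strongly than a single para nitro group would. The forecaster concluded that the pentafluorophenyl member should have the higher barrier. It judged that the gap should stay moderate because both rings were electron-poor.

Energies are given in electronic energy at ωB97M-V/def2-TZVP//B3LYP-D3(BJ)/def2-SVP in the gas phase, unless something else is named, and a barrier is counted from the reactant at its lowest located minimum. The blind forecast that the 4-nitrophenyl member would have the lower barrier holds: the barrier in electronic energy above the reactant at its lowest located minimum at ωB97M-V/def2-TZVP//B3LYP-D3(BJ)/def2-SVP in the gas phase for the 4-nitrophenyl member, 26.9 kcal/mol, is lower than that for the pentafluorophenyl member, 28.4 kcal/mol. As for the size, the blind forecast of 1.5 kcal/mol for the gap by which the 4-nitrophenyl member would lie below the other, both barriers taken in electronic energy above the reactant at its lowest located minimum at ωB97M-V/def2-TZVP//B3LYP-D3(BJ)/def2-SVP in the gas phase, came out exactly right, which counts as a hit. In the calculation, the barrier in electronic energy above the reactant at its lowest located minimum at ωB97M-V/def2-TZVP//B3LYP-D3(BJ)/def2-SVP in the gas phase of the 4-nitrophenyl member lies 1.5 kcal/mol below that of the pentafluorophenyl member.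

Now the transition states. The aryl group sits on C4, the carbon end of the breaking O8-C4 bond, with O8 at the other end. Bond orders are Wiberg bond orders in the IAO basis and charges are IAO charges, at B3LYP-D3(BJ)/def2-SVP. At those two atoms, the two members are about the same in the charge on O8 and the charge on C4, all at the transition state. Where along the path does each saddle point stand? The transition state is central in both members.

Then the end of the step, the open-chain aldehyde: the reaction energy in electronic energy between the separate, relaxed molecules of the two sides at ωB97M-V/def2-TZVP//B3LYP-D3(BJ)/def2-SVP in the gas phase for the 4-nitrophenyl member, -23.0 kcal/mol, is higher than that for the pentafluorophenyl member, -24.7 kcal/mol. Last, the level the geometries were optimised at: the barrier in electronic energy above the reactant at its lowest located minimum at B3LYP-D3(BJ)/def2-SVP in the gas phase for the pentafluorophenyl member, 23.9 kcal/mol, is higher than that for the 4-nitrophenyl member, 22.4 kcal/mol.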